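Which bonds have to be made and broken in `C=C/[CH:6]=[CH:4]\[CH:1]=[CH:2]/[CH2:5]C(N)=O>>C=C[CH2:6]/[CH:4]=[CH:1]\[CH:2]=[CH:5]\C(N)=O`, and what barrier does this step have?

As drawn, from left to right, this step is a [1,5]-sigmatropic hydrogen shift.

H5-C6 has to form and H5-C5 has to break, so the hydrogen named H5 leaves one carbon of the chain and ends on another. The reactant is an open chain with three carbon-carbon double bonds alternating with single bonds. Read from the unlabelled end, it starts with a vinyl group attached to C6. C6 is double-bonded to C4, C4 is single-bonded to C1, C1 is double-bonded to C2, and C2 is single-bonded to C5. C6, C4, C1 and C2 each bear one hydrogen. C5 is a methylene carbon: it carries H5, a second hydrogen and the carbonyl carbon of a primary amide group. As drawn, the C4-C6 and C2-C1 double bonds are both cis.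

H5 passes between C5 and C6, the two ends of the five-carbon stretch C5, C2, C1, C4, C6. Along that stretch, in the same step, C5-C2 rises to a double bond, C1-C4 rises to a double bond, C2-C1 drops to a single bond and C4-C6 drops to a single bond. The vinyl group stays on C6 and the amide group stays on C5.

The product is again an open chain with three double bonds. C6 is now the methylene carbon, holding the former H5 and a second hydrogen between the vinyl group and C4. The new C1-C4 double bond is drawn cis, the new C5-C2 double bond is drawn trans, and C5 bears one hydrogen and the amide group.

B3LYP-D3(BJ)/def2-SVP, gas phase, for energies, geometries and harmonic frequencies alike; in this class one molecule passes through the saddle point, and both barriers count from the reactant at its lowest located minimum.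

Added here is the change in zero-point energy, the energy that a molecule's vibrations keep even at absolute zero.

The barrier goes from 37.6 kcal/mol in electronic energy to 34.2 kcal/mol with zero-point energy: by -3.4 kcal/mol.

610 reactions counted for the class: a median correction of -3.0 kcal/mol, four in five between -3.5 kcal/mol and -2.4 kcal/mol.

A margin of 0.6 kcal/mol around the electronic barrier less 3.0 kcal/mol took in at least four in five of these reactions: keep it for a further reaction.

Here: 37.6 kcal/mol less 3.0 kcal/mol leaves 34.6 kcal/mol, against 34.2 kcal/mol computed: 0.4 kcal/mol apart, inside the margin.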